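The bonds to make and break are read off this drawing: `C[C:4](C)(C)[CH:9]([OH:8])[NH:6][C:2](N)=[O:1]>>C[C:4](C)(C)[C:2](N)([OH:1])[NH:6][CH:9]=[O:8]`. This step is classed by the bonds that change in it: a carbon-carbon bond forms, a hydrogen-oxygen bond forms, a carbon-carbon bond breaks, a hydrogen-oxygen bond breaks, a carbon-oxygen single bond becomes a double bond and a carbon-oxygen double bond becomes a single bond; the other members are steps that start from one molecule, taken from two public data sets and computed anew, that share this pattern. The sorting looks at the changing bonds and at which of them share an atom, at nothing beyond in the molecule; the members hold up to 10 non-hydrogen atoms.

C4-C2 forms and C4-C9 breaks: the tert-butyl group, whose central carbon is C4, leaves C9 for C2. O1-H8 forms and O8-H8 breaks: H8 passes from one oxygen to the other. The C9-O8 bond rises to a double bond, and the C2-O1 bond drops to a single bond.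

The reactant is a urea with a substituent on one nitrogen. That nitrogen, N6, carries one hydrogen and links two carbons. On one side stands C2, the carbonyl carbon of the urea, which bears O1 as a double-bonded oxygen and an unsubstituted amino group. On the other side stands C9, which bears the hydroxyl group O8-H8, one hydrogen and the tert-butyl group through C4. Three methyl groups sit on C4. C9 and C2, the two carbons that exchange the tert-butyl group, also hold the two oxygens that exchange H8. At the saddle point six of the seven named atoms form a ring, and the seventh lies outside it.

The product is a formamide at N6: C9 now bears a double-bonded O8, with its hydrogen and N6 as its other partners. C2 is now a saturated carbon bearing four different groups: the tert-butyl group through C4, the new hydroxyl group O1-H8, the amino group and N6.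

Measured from the minimum at the reactant end of the path, the two barriers share one level, B3LYP-D3(BJ)/def2-SVP, which also gave geometries and harmonic frequencies; the gas counts as ideal, 1 atm, 298.15 K; in this class one molecule passes through the saddle point. To reach a free energy of activation the electronic barrier is corrected for zero-point energy, for thermal enthalpy and, through minus the temperature times its change, for entropy. In electronic energy the barrier is 83.1 kcal/mol, in free energy 81.4 kcal/mol: this step's correction comes to -1.7 kcal/mol. 162 of this class's steps give a median correction of -2.6 kcal/mol; their middle four fifths span -4.0 kcal/mol to -1.5 kcal/mol; the step told here lies inside that range. On a further step of the class take 2.6 kcal/mol off the electronic barrier and keep a margin of 1.4 kcal/mol: that held in at least four of five counted steps. Here: 80.5 kcal/mol with the median correction, 81.4 kcal/mol by the calculation: 0.9 kcal/mol apart, inside the margin.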